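`Brc1ccc([C:2]([CH:5]=[C:4]=[O:3])=[O:10])cc1.CO[C:7]#[CH:9]>>CO[c:7]1[o:10][c:2](-c2ccc(Br)cc2)[cH:5][c:4](=[O:3])[cH:9]1`

`Brc1ccc([C:2]([CH:5]=[C:4]=[O:3])=[O:10])cc1.C[C:7]#[CH:9]>>C[c:7]1[o:10][c:2](-c2ccc(Br)cc2)[cH:5][c:4](=[O:3])[cH:9]1`

Read from left to right, both reactions drawn here are of one class: each is a [4+2] cycloaddition of an alpha-oxoketene with an alkyne to a 4H-pyran-4-one.

Same in both: the alpha-oxoketene, and the way it meets its alkyne. That molecule is a short chain. A bromophenyl ring, bromine para, hangs on the ketone carbon C2; C2 holds O10 and is joined through C5 to the ketene carbon C4, and C4 carries O3. The alkyne is terminal: C9 bears a hydrogen, C7 bears the substituent. Two bonds form, O10-C7 and C4-C9, one to each alkyne carbon. No bond is drawn as breaking. Inside the skeleton the bonds reshuffle: C2-C5 rises to a double bond, O10-C2 drops to a single bond, C5-C4 drops to a single bond, and C7-C9 goes from triple to double.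

The one change is the group on C7. In the methoxy member it is a methoxy group, attached through its oxygen; in the methyl member it is a methyl group. Either way it sits directly on an atom that gains a bond, the alkyne carbon that takes O10.

Each product is a six-membered ring with one ring oxygen. Going round it, the atoms run O10, C2, C5, C4, C9, C7. O3 stands on C4 as the ring ketone, the bromophenyl ring on C2, and the varied group on C7.

All barriers here are electronic energies from one level, B3LYP-D3(BJ)/def2-SVP; the energies in both media rest on the geometries optimised in the gas phase; a gap is called only where it is larger than 1.0 kcal/mol; for either member a barrier is the height above the separated molecules.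

For the methoxy member the barrier in the gas phase is 2.6 kcal/mol, for the methyl member it is 12.0 kcal/mol: the methoxy member has the lower barrier, by 9.4 kcal/mol.

In a conductor-like polarizable continuum model of toluene the calculation gives 4.3 kcal/mol for the methoxy member and 13.3 kcal/mol for the methyl member; between the two lies a gap of 9.0 kcal/mol, the methoxy member being the lower.

From the gas phase to the conductor-like model of toluene the methoxy member's barrier moves by +1.7 kcal/mol and the methyl member's by +1.3 kcal/mol; the gap, the methyl member's barrier less the methoxy member's, goes from +9.4 kcal/mol to +9.0 kcal/mol: a move of 0.4 kcal/mol.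

Among 299 counted pairs that 216 reactions of the class form, a gap moves by 0.2 kcal/mol in the median where a barrier moves by 1.4 kcal/mol (sizes alone), and by 0.4 kcal/mol or less in eight pairs of ten; where the gap is called in the gas phase, in 196 pairs, the order holds in the conductor-like model of toluene in 181, turns in none and is too close to call in 15; this pair is among those counted.

Turning to a further pair of the class, what the gap is in the gas phase serves as the estimate in the conductor-like model of toluene, and eight of ten stay within 0.4 kcal/mol of that; the barriers themselves move at least twice as far: 1.4 kcal/mol in the median against 0.2 kcal/mol; what is counted is what the change of medium does to a pair's gap, not the error of the continuum model.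

Worked on this pair: a move of 0.4 kcal/mol, within the allowance of 0.4 kcal/mol; and the order stands: the lower barrier is the methoxy member's in the gas phase and in the conductor-like model of toluene.

How often such an estimate holds was counted on some computed cases of the class; for further cases it may hold less often.

B3LYP-D3(BJ)/def2-SVP puts the gas-phase barriers too low: on the same geometries ωB97M-V/def2-TZVP gives 9.4 kcal/mol for the methoxy member and 19.6 kcal/mol for the methyl member.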